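Start with the drawing, and with the groups on its reacting atoms: `[H]/N=[C:9](/C)[CH:5](C)[C-:1]=[NH2+:4]>>[H]/N=[C:9](C)\[C:1]([NH2:4])=[CH:5]/C`. A class here gathers steps in which the same bonds change; in this step a carbon-carbon bond forms, a carbon-carbon bond breaks, a carbon-carbon single bond becomes a double bond and a carbon-nitrogen double bond becomes a single bond; its fellow members are steps that start from one molecule, from a public data set, recomputed here. Of a structure only the changing bonds, and which of them have an atom in common, decide on membership; 10 non-hydrogen atoms is the largest member's size. What does C9 carry? It is the carbon of an imine group, doubly bonded to a nitrogen with one hydrogen, and it bears a methyl group. Its third bond runs to C5, a carbon with one hydrogen and a methyl group of its own. C5 is also bonded to C1. And C1? It carries no hydrogen: it has a formal negative charge and a double bond to N4, which has two hydrogens and a formal positive charge. What has to happen to reach the product? C9 has to change partners: C1-C9 forms and C9-C5 breaks. In the same step C1-N4 drops to a single bond and C1-C5 rises to a double bond. At the saddle point C1, C5 and C9 form a three-membered ring, and N4 lies outside it. What is new in the product? C1 now bears an amino group, C9 and the double bond to C5; C5 bears its hydrogen, its methyl group and that double bond; and the formal charges are gone. Barriers from the minimum at the reactant end of the path, in electronic energy, in the gas phase, on geometries optimised at B3LYP-D3(BJ)/def2-SVP. Between B3LYP/def2-SVP and B3LYP-D3(BJ)/def2-SVP this step's barrier moves by +0.1 kcal/mol: from 29.4 kcal/mol to 29.5 kcal/mol. The 137 steps of its class computed alike show +0.2 kcal/mol in the median for that change, eight of ten between -0.4 kcal/mol and +0.6 kcal/mol: this step lies inside that span. A small median move, +0.2 kcal/mol: the allowance is what to mind; for a next step computed alike expect the barrier at B3LYP-D3(BJ)/def2-SVP within 0.6 kcal/mol of its barrier at B3LYP/def2-SVP plus the class's median: the sum lay that near in eight of ten or more of the steps counted. On this step itself the barrier at B3LYP/def2-SVP lies 0.1 kcal/mol from the one at B3LYP-D3(BJ)/def2-SVP; the median added brings it to 29.6 kcal/mol, 0.1 kcal/mol away: within the allowance. This step belongs to the 137 steps counted.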